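In `C/[C:3](=[N:7]\c1ccc(Br)cc1)[O:2][c:8]1ccccc1>>C[C:3]([N:7](c1ccc(Br)cc1)[c:8]1ccccc1)=[O:2]` a methyl group sits on C3, a para-bromophenyl ring sits on N7, and an unsubstituted phenyl ring sits on O2, joined to it through the ring carbon C8.

As drawn, from left to right, this step is a Chapman rearrangement.

What is the molecule on the left? It is an aryl imidate. C3 bears a double bond to N7, a single bond to O2 and the methyl group. O2 links C3 to the phenyl ring at C8. N7 bears the double bond to C3 and one aryl ring, and it has no hydrogen. The bromine stands on the ring at N7, para to that nitrogen.

Which bonds change? Four bonds change among O2, C3, N7 and C8. C8-O2 breaks. C8-N7 forms. O2-C3 rises to a double bond. C3-N7 drops to a single bond. C8 therefore exchanges its partner, oxygen for nitrogen, in a single molecule, and the two sides of the reaction are isomers.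

What stays as drawn? The methyl group stays on C3, and the para-bromophenyl ring stays on N7. Bromine keeps its ring carbon. No bond to hydrogen stands among the changes, and no ring opens or closes.

What is new on the right? The product is an amide. O2 is a carbonyl oxygen on C3 and bears no aryl ring. N7 is a tertiary amide nitrogen that bears two different aryl rings, the phenyl ring and the para-bromophenyl ring.

Both barriers count from the reactant at its lowest located minimum, at B3LYP-D3(BJ)/def2-SVP, with geometries and harmonic frequencies of that level, as an ideal gas at 298.15 K and 1 atm; in this class one molecule passes through the saddle point. From electronic to Gibbs free energy a barrier adds three changes: zero-point energy, thermal enthalpy, and entropy times minus the temperature. The barrier goes from 42.1 kcal/mol in electronic energy to 41.3 kcal/mol in free energy: by -0.8 kcal/mol. 127 reactions of the class are counted: their median correction is -1.0 kcal/mol, and four of five run from -1.7 kcal/mol to -0.5 kcal/mol; here it lies inside that range. For a further reaction of the class: its electronic barrier less 1.0 kcal/mol, margin 0.7 kcal/mol: enough in at least four of five counted reactions. 42.1 kcal/mol less 1.0 kcal/mol leaves 41.1 kcal/mol; computed: 41.3 kcal/mol; the gap, 0.2 kcal/mol, lies inside the margin.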